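Student: My paper quotes one barrier for this rearrangement; what do I get for the same saddle point when other levels are used?

Let us start with the molecule as drawn, `C/[CH:8]=[CH:3]/[CH2:2][CH2:1]/[CH:4]=[CH:6]/C(=O)C(F)(F)F`. It is an open chain with two carbon-carbon double bonds, C8-C3 and C4-C6, joined through the two methylene groups C2 and C1. C8 carries a methyl group. C6 carries a ketone carbonyl group, and on the other side of that carbonyl stands a trifluoromethyl group. Both double bonds are drawn with the trans arrangement.

Now compare with the product, `C[C@@H:8]([CH:3]=[CH2:2])[C@@H:6](C(=O)C(F)(F)F)[CH:4]=[CH2:1]`. A new bond C8-C6 forms between the two outer alkene carbons. The bond C2-C1 between the two methylene groups breaks. C3-C2 rises to a double bond, and C1-C4 rises to a double bond, which leaves two vinyl groups. C8-C3 drops to a single bond, and C4-C6 drops to a single bond. C8 and C6 both become stereocentres, one bearing the methyl group and the other the trifluoroacetyl group. At the saddle point the six reacting atoms form a ring, and its shape in the optimised structure is a chair, with the s-trans label for the enone part.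

That leaves your question in sharper form. How high is the barrier at the level where the geometries were found? What do the other levels give as single points on those structures? How does the reaction energy come out? And what is the share of the dispersion term?

A convention is needed before any energy: the level is B3LYP-D3(BJ)/def2-SVP in the gas phase and the energies are given in electronic energy, unless something else is named; a barrier is counted from the reactant at its lowest located minimum.

As for the barriers, with the saddle point and the minima on both sides kept as optimised at B3LYP-D3(BJ)/def2-SVP, the barrier in electronic energy above the reactant at its lowest located minimum in the gas phase comes to 31.5 kcal/mol at B3LYP-D3(BJ)/def2-SVP, 37.7 kcal/mol at B3LYP/def2-SVP, 36.8 kcal/mol at M06-2X/def2-TZVP, 35.3 kcal/mol at PBE0-D3(BJ)/def2-SVP and 40.3 kcal/mol at ωB97X-D/def2-TZVP.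

Now the two sides of the reaction. The geometry's own level yields a reaction energy in electronic energy between the separate, relaxed molecules of the two sides at B3LYP-D3(BJ)/def2-SVP in the gas phase that comes to 7.6 kcal/mol. With the dispersion term left out there is a reaction energy in electronic energy between the separate, relaxed molecules of the two sides at B3LYP/def2-SVP//B3LYP-D3(BJ)/def2-SVP in the gas phase that comes to 11.2 kcal/mol. The calculation also finds a reaction energy in electronic energy between the separate, relaxed molecules of the two sides at M06-2X/def2-TZVP//B3LYP-D3(BJ)/def2-SVP in the gas phase that comes to 6.0 kcal/mol. Next in the list comes a reaction energy in electronic energy between the separate, relaxed molecules of the two sides at PBE0-D3(BJ)/def2-SVP//B3LYP-D3(BJ)/def2-SVP in the gas phase that comes to 8.1 kcal/mol. The remaining single points lead to a reaction energy in electronic energy between the separate, relaxed molecules of the two sides at ωB97X-D/def2-TZVP//B3LYP-D3(BJ)/def2-SVP in the gas phase that comes to 7.1 kcal/mol.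

Finally the shifts in the barrier, in the same order of levels. On the dispersion term, at B3LYP-D3(BJ)/def2-SVP, in electronic energy, the D3(BJ) dispersion term lowers the barrier, counted from the reactant at its lowest located minimum, by 6.2 kcal/mol. Going from B3LYP-D3(BJ)/def2-SVP to M06-2X/def2-TZVP//B3LYP-D3(BJ)/def2-SVP, in electronic energy in the gas phase, raises the barrier, counted from the reactant at its lowest located minimum, by 5.3 kcal/mol. Going from B3LYP-D3(BJ)/def2-SVP to PBE0-D3(BJ)/def2-SVP//B3LYP-D3(BJ)/def2-SVP, in electronic energy in the gas phase, raises the barrier, counted from the reactant at its lowest located minimum, by 3.8 kcal/mol. Going from B3LYP-D3(BJ)/def2-SVP to ωB97X-D/def2-TZVP//B3LYP-D3(BJ)/def2-SVP, in electronic energy in the gas phase, raises the barrier, counted from the reactant at its lowest located minimum, by 8.9 kcal/mol.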